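`C[N+:9](=[CH2:8])[CH2-:6].OC[C:1]#[CH:4]>>C[N:9]1[CH2:8][CH:4]=[C:1](CO)[CH2:6]1`

`CC/[CH:8]=[N+:9](/C)[CH2-:6].OC[C:1]#[CH:4]>>CC[C@@H:8]1[N:9](C)[CH2:6][C:1](CO)=[CH:4]1`

Taken from left to right as drawn, the one reaction is a 1,3-dipolar cycloaddition of an azomethine ylide to an alkyne and so is the other.

A hydrogen on C8 in the hydrogen member is an ethyl group in the ethyl member, and that is the single change between the two structures. In each member the left-hand side holds two molecules. One is the azomethine ylide, with C8 doubly bonded to the positively charged N9, which also carries a methyl group and the negatively charged methylene carbon C6. The other is the alkyne, whose triple bond C4-C1 has a hydrogen on C4 and a hydroxymethyl group on C1. The right-hand side of each member holds one neutral molecule with a five-membered ring of N9, C8, C4, C1 and C6. Two bonds are new there: C8-C4 and C6-C1. Every pair of atoms bonded on the left-hand side is still bonded on the right-hand side, but C8-N9 drops to a single bond and C4-C1 is a double bond. The formal charges on N9 and C6 are gone. In the ethyl member the ethyl group sits directly on C8, an atom whose bonds change, on both sides. On the right-hand side C8 is a ring carbon between N9 and C4, and a stereocentre as drawn.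

Both reaction energies are defined alike: the difference between the separate, relaxed molecules of the two sides, with the left-hand side subtracted; the same structures, optimised at B3LYP-D3(BJ)/def2-SVP, are used for both kinds of energy, and the harmonic frequencies come from that level; reaction energies are ranked with their signs, the more negative being the lower, and not ranked at 1.0 kcal/mol or less apart; neither the level nor the medium changes: each number is a reaction energy at B3LYP-D3(BJ)/def2-SVP in the gas phase; each free energy is that of ideal gases at 1 atm and 298.15 K; a product that is one molecule has less free motion than the two reactants had, and only the free energy counts that loss of entropy.

The reaction energies in electronic energy are -88.0 kcal/mol (the hydrogen member) and -87.3 kcal/mol (the ethyl member); the two differ by 0.7 kcal/mol: too close to call.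

For the reaction energy in free energy the calculation returns -69.0 kcal/mol for the hydrogen member and -67.9 kcal/mol for the ethyl member, so that the hydrogen member lies 1.1 kcal/mol lower.

The difference, the ethyl member's reaction energy less the hydrogen member's, is what a formal exchange would cost or give: the ethyl member's reaction forwards together with the hydrogen member's backwards.

The shifts from electronic energy to free energy are +19.0 kcal/mol (the hydrogen member) and +19.4 kcal/mol (the ethyl member): the difference goes from +0.7 kcal/mol to +1.1 kcal/mol, a change of 0.4 kcal/mol.

From 374 reactions of this class 545 pairs were formed and counted: by size, reaction energies shift by 17.7 kcal/mol in the median and differences change by 0.7 kcal/mol; eight in ten differences change by no more than 1.6 kcal/mol; for the 468 pairs that can be ranked in electronic energy, the ranking in free energy is the same in 429, reversed in none and too close to call in 39; this pair was itself counted.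

In the case of one more pair from this class, estimate the difference in free energy by the one in electronic energy; eight times out of ten the two lie within 1.6 kcal/mol; the lower member stays the lower in 429 of 468 pairs that can be ranked; the 0.7 kcal/mol of a difference compares with 17.7 kcal/mol for a reaction energy on its own: at least double; agreement between the two settings is counted; the accuracy of the harmonic treatment is a separate matter.

In this pair the difference changes by 0.4 kcal/mol, within the rule's 1.6 kcal/mol; no ranking can be given in electronic energy; in free energy the hydrogen member is the lower.

How often such an estimate holds was counted on some computed cases of the class; for further cases it may hold less often.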